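`COc1cc(OC)c2c(c1)O[C@H](Cc1ccccc1)[C:3]2=[O:2].[IrH+:5]<-1<-2<-3<-4<-5([N:1](CC[NH2:7]5)S(=O)(c5ccc(C)cc5)=O)<-[c]5([c]4([c]1([c-]3([c]52C)C)C)C)C>>COc1cc(OC)c2c(c1)O[C@H](Cc1ccccc1)[C@@H:3]2[OH:2].[Ir+:5]<-1<-2<-3<-45([N:1](S(=O)(=O)c6ccc(C)cc6)CC[NH:7]5)<-[c-]5([c]1([c]2([c]3([c]45C)C)C)C)C`

By the drawing, C3-H5 and O2-H7 form while Ir5-H5 and N7-H7 break. In kind, the step is a transfer of two hydrogens, one from iridium and one from nitrogen, to a carbonyl group. Arrows mark ligand atoms that lend electrons to the metal, and arrows from neighbouring carbons stand together for one side-on hold. The energies and structures stem from OrbMol v2 (a neural network potential). In the starting complex Ir5 bears pentamethylcyclopentadienyl and a tosylated ethylenediamine, and H5 sits on the metal while H7 sits on N7. The charges drawn on the metal and on its ring cancel, and the complex is neutral. The ketone carbon C3 lies in a five-membered ring with a ring oxygen and the carbon bearing the benzyl group, fused to a benzene ring that carries two methoxy groups. At the start and at the end the two molecules lie together as a single complex.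

The forecaster saw the drawing, the kind of step, the method and a note on the starting form, but no number. The forecaster read the start as a saturated metal hydride with an acidic proton on the amine. The sulfonyl group, it reasoned, pulled electron density from N1, sharpening that acidity and weakening the metal as a hydride donor, while the methyl groups of the ring ligand pushed the other way and kept H5 fairly hydridic. It pictured a concerted outer-sphere step, with O2 held by a hydrogen bond to H7 as H5 crossed to C3 and the proton lagging behind the hydride. It judged the ketone a poor acceptor: the methoxy donors and the ring oxygen fed electrons towards C3, reduction gave up that vinylogous ester conjugation, and the benzyl-bearing neighbour added some hindrance. With no charge stabilisation in the gas phase and only the hydrogen bond to help, the barrier seemed moderate. It expected the product, an unsaturated amido metal eased by nitrogen donation beside a hydrogen-bonded alcohol, to have lost that conjugation, and it judged the step mildly uphill. The forecaster reasoned that an uphill step implied a somewhat late saddle point, with C3-H5 partly formed and Ir5-H5 only moderately stretched.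

In the arrangement computed, the aromatic ring on C3 faces the ring ligand of Ir5. Before the step Ir5-H5 is 1.60 Å, at the transition state 1.93 Å, and N7-H7 is 1.02 Å before the step and 1.17 Å at the transition state. C3-H5 is 1.23 Å at the saddle and 1.10 Å after the step, and O2-H7 is 0.97 Å after the step. No length is given for O2-H7 at the transition state, where the method is less certain. At the transition state the hydride lies nearer to carbon than to the metal but still bridges both, and the proton is on the move. The angle Ir5-H5-C3 is 151° at the transition state. The guess for C3-H5 at the saddle point, 1.50 Å, ended up 0.27 Å too long, and the guess for Ir5-H5 in the transition structure, 1.76 Å, came out 0.17 Å too short. O2-C3 is 1.22 Å before the step, 1.32 Å at the transition state and 1.40 Å after the step. At the saddle point Ir5-N7 measures 2.10 Å; it is 2.14 Å before the step and 1.95 Å after the step. Ir5-N1 passes from 2.11 Å through 2.08 Å in the transition state to 2.04 Å. OrbMol v2 imitates ωB97M-V/def2-TZVPD, and a small network taught at that level on like steps corrected its electronic energies. Zero-point energy is missing from the electronic energies, and a hydrogen moves in this step. Barriers count from the starting minimum, in gas-phase electronic energy. This step has an activation barrier of 26.1 kcal/mol. One conformer and arrangement of the partners was followed, and a lower one may exist. For the barrier the forecast stood at 13.0 kcal/mol, 13.1 kcal/mol too low. The second minimum sits 13.3 kcal/mol above the first, and the guess of 5.0 kcal/mol for the end minus the start proved 8.3 kcal/mol too low. Only this step of the cycle was calculated.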